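Take the labels in `CC[C:9](=[O:10])[CH:2]=[C:3]=[O:5].FC(F)(F)[CH:6]=[O:4]>>CC[C:9]1=[CH:2][C:3](=[O:5])[O:4][C@H:6](C(F)(F)F)[O:10]1` and ask which bonds have to be made and which broken: O10-C6 and C3-O4 are the new ones. The step drawn here, read from left to right, is a [4+2] cycloaddition of an alpha-oxoketene with a carbonyl compound to a 1,3-dioxin-4-one. What stands on the left? One molecule, `CC[C:9](=[O:10])[CH:2]=[C:3]=[O:5]`, is the alpha-oxoketene: C3 carries the ketene oxygen O5 and is joined to C2, a carbon with one hydrogen, and C2 is joined to the ketone carbon C9, which holds O10 and an ethyl group. The other, `[O:4]=[CH:6]C(F)(F)F`, is trifluoroacetaldehyde, whose carbonyl carbon C6 holds O4, one hydrogen and the trifluoromethyl group. And on the right? You find one molecule, `CC[C:9]1=[CH:2][C:3](=[O:5])[O:4][C@H:6](C(F)(F)F)[O:10]1`, with a ring of six atoms. Read in order, that ring runs C9, C2, C3, O4, C6, O10. Which bonds are gone? None outright, as you can check from the drawing: C6-O4 drops to a single bond, O10-C9 drops to a single bond, and C2-C3 drops to a single bond. Meanwhile C9-C2 rises to a double bond. What sits at C6 in the product? You see O4, O10, one hydrogen and the trifluoromethyl group, and the drawing marks C6 as a stereocentre. Electronic energies in the gas phase are used throughout; by reaction energy is meant the difference between the separate, relaxed molecules of the two sides; the geometries come from B3LYP-D3(BJ)/def2-SVP and stay the same at both levels. From M06-2X/def2-TZVP to ωB97M-V/def2-TZVP this step's reaction energy goes from -35.7 kcal/mol to -33.4 kcal/mol; the shift is +2.3 kcal/mol. In this class, with 473 steps counted, the median shift is +1.9 kcal/mol, with eight of ten between +1.2 kcal/mol and +2.5 kcal/mol; among those counted, this step lies inside that span. For a further step of this class, the reaction energy at ωB97M-V/def2-TZVP is estimated as the one at M06-2X/def2-TZVP plus 1.9 kcal/mol; 0.7 kcal/mol is the margin, as far as that span reaches from the median; that margin is on the change of level alone. Worked on this step, -35.7 kcal/mol plus 1.9 kcal/mol makes -33.8 kcal/mol; the calculation at ωB97M-V/def2-TZVP has -33.4 kcal/mol; the difference, 0.4 kcal/mol, is inside the margin.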